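On seeing the two structures, the forecaster thought of a ring closure in which a three-atom unit adds across a carbon-carbon double bond. Partner A is `C[CH:6]=[N+:5]=[N-:2]`, which bears N2, N5 and C6, and partner B is `[CH2:1]=[C:3](C)[N+](=O)[O-]`, which bears C1 and C3. As drawn, C6 carries a methyl group and a hydrogen, N5 is the central nitrogen and N2 is the terminal one. In the other molecule, C1 is the methylene end, and C3 carries both the methyl group and the nitro group. The bonds C6-C3 and N2-C1 form, so a five-membered ring closes in the product `C[C@@H:6]1[N:5]=[N:2][CH2:1][C@@:3]1(C)[N+](=O)[O-]`, where C3 has four non-hydrogen neighbours.

The forecaster reasoned that C6 is the nucleophilic end of its molecule and that the nitro group makes C1 the electrophilic end of the alkene. It reasoned that the matched pairing would therefore join C6 to C1, whereas the path in question joins C6 to the substituted carbon C3. The forecaster judged this pairing to be the electronically poorer one, and it thought that the groups on C6 and C3 would get in each other's way. A barrier above that of a well-matched addition was therefore expected, and the entropy cost of bringing two molecules together should come on top of it. For the geometry, the forecaster argued that the terminal nitrogen could come close to the bare methylene carbon. The contact of C6 with C3 was expected to be kept back by its substituents and by the poorer electronic match, so it should be the longer of the two contacts. The forecaster assumed a strongly exergonic addition with two long forming bonds, so the saddle point should lie early on the path.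

Geometry comes before energy. In the calculation, the path runs in one stage, and the reacting atoms form a ring of five atoms at the saddle point. The optimised structure has C6-C3 at 2.32 Å at the transition state. For this carbon-carbon contact, the forecast of 2.45 Å for C6-C3 came out 0.13 Å too long, which counts as a hit. The same structure shows N2-C1 at 2.12 Å. The forecast of 2.15 Å for N2-C1 came out 0.03 Å too long, which counts as a hit. For reference, the finished ring has C6-C3 at 1.56 Å at the product end of the path and N2-C1 at 1.48 Å.

How far have the bonds come at this point? A convention is needed here: charges are IAO charges and bond orders are Wiberg bond orders in the IAO basis, at B3LYP-D3(BJ)/def2-SVP. By this count, C6-C3 stands at 31% of its change in bond order at the transition state, and N2-C1 stands at 37% of its change in bond order. Averaged over both, the two forming bonds have made 34% of their change in bond order on average. On the position of the saddle point along the path, the blind forecast that the transition state would be early holds: the transition state is early. The electron count of the two molecules has also moved: partner A has given up 0.18 e of charge at the transition state.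

What does it cost to reach this geometry? The convention for energies is this: unless something else is named, an energy here is a free energy (harmonic, 1 atm) at ωB97M-V/def2-TZVP on geometries from B3LYP-D3(BJ)/def2-SVP in the gas phase, and a barrier is counted from the separated molecules. Split into its parts, the 18.4 kcal/mol of electronic energy to distort partner A, the 9.4 kcal/mol of electronic energy to distort partner B and the electronic interaction energy of -21.7 kcal/mol between them add up to the barrier of 6.1 kcal/mol in electronic energy above the separated molecules at B3LYP-D3(BJ)/def2-SVP in the gas phase. The ring closure as a whole comes with a reaction energy of -21.4 kcal/mol in free energy (harmonic, 1 atm) between the separate, relaxed molecules of the two sides at ωB97M-V/def2-TZVP//B3LYP-D3(BJ)/def2-SVP in the gas phase. The climb to the saddle point is a barrier in free energy (harmonic, 1 atm) above the separated molecules at ωB97M-V/def2-TZVP//B3LYP-D3(BJ)/def2-SVP in the gas phase that comes to 25.1 kcal/mol. Concerning this height, the blind forecast of 28.0 kcal/mol for the barrier in free energy (harmonic, 1 atm) above the separated molecules at ωB97M-V/def2-TZVP//B3LYP-D3(BJ)/def2-SVP in the gas phase came out 2.9 kcal/mol too high.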